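`C[S@@:8]([CH2:6][CH3:1])=[N:5]S(=O)(=O)c1cccc(C(F)(F)F)c1`

Let us begin with what we can read off the board. S8 carries a methyl group and a two-carbon chain, bound through C6, and S8 is double-bonded to N5. N5 bears a sulfonyl group, and behind that group stands an aryl ring with a trifluoromethyl group. H1 sits on C1, the end carbon of the chain.

We write the step out in full: `C[S@@:8]([CH2:6][CH3:1])=[N:5]S(=O)(=O)c1cccc(C(F)(F)F)c1>>[CH2:1]=[CH2:6].C[S:8][NH:5]S(=O)(=O)c1cccc(C(F)(F)F)c1`.

As drawn, from left to right, this step is a syn elimination of a sulfilimine over five centres, the nitrogen taking the beta hydrogen, giving an alkene and a sulfenamide.

As drawn, H1-N5 forms, H1-C1 and C6-S8 break, C1-C6 rises to a double bond, and N5-S8 drops to a single bond.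

What would one expect from these structures? The forecaster pictured the reacting atoms closing a cyclic arrangement. It reasoned that the step would pass through a single saddle with no intermediate. The forecaster argued that the sulfonyl group on N5 would make the nitrogen a weaker base toward H1. It reasoned that this would raise the cost of the hydrogen transfer. The forecaster thought that a weak carbon-sulfur bond and a stable sulfenamide would lower the barrier relative to sulfoxide pyrolysis. The forecaster judged these effects against one another to reach a figure for the barrier. The forecaster reasoned that the light hydrogen would move toward N5 first and that C6-S8 would rupture only past the saddle. The transition state should sit roughly midway between the two ends of the path.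

Now we walk the path. The level is B3LYP-D3(BJ)/def2-SVP in the gas phase and the energies are given in electronic energy, unless something else is named; a barrier is counted from the minimum at the reactant end of the path. The bond orders are of Wiberg's kind, in the IAO basis.

Watching H1 and S8 along the path, we find that at 24% of the stretch of the path in which the bonds change the electronic energy at B3LYP-D3(BJ)/def2-SVP in the gas phase is 13.4 kcal/mol above the minimum at the reactant end of the path, with H1-N5 at 1.88 Å (bond order 0.08), H1-C1 at 1.11 Å (0.86), C6-S8 at 2.06 Å (0.79).

Where does the transition state lie? The transition state lies at 58% of the stretch of the path in which the bonds change.

The blind forecast that the transition state would be central holds: the three forming and breaking bonds have made 46% of their change in bond order at the transition state, on average: by that measure (under 40% early, over 60% late) it is central; where it lies on the way, in per cent of the stretch, is another measure.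

As for the shape of the profile, the blind forecast that the path would run in one stage holds: the path runs in one stage.

How high is the saddle? The calculation yields a barrier of 34.6 kcal/mol in electronic energy above the minimum at the reactant end of the path at ωB97M-V/def2-TZVP//B3LYP-D3(BJ)/def2-SVP in the gas phase. Beside it we write a barrier of 22.4 kcal/mol in electronic energy above the minimum at the reactant end of the path at B3LYP-D3(BJ)/def2-SVP in the gas phase.

The blind forecast of 28.0 kcal/mol for the barrier in electronic energy above the minimum at the reactant end of the path at B3LYP-D3(BJ)/def2-SVP in the gas phase came out 5.6 kcal/mol too high.

Do the two bonds at H1 change together or one after the other? Along the path H1-C1 and H1-N5 change together.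

At which point of the stretch does each drawn bond reach its midpoint? H1-N5 is half changed at 61% of the stretch of the path in which the bonds change; H1-C1 is half changed at 60% of that stretch; C6-S8 is half changed at 57% of that stretch.

And what of H1-N5 set against C6-S8? The blind forecast that H1-N5 would change before C6-S8 along the path stays open: the calculation does not settle it.

Then we return to H1 and S8, where at 97% of the stretch of the path in which the bonds change the electronic energy at B3LYP-D3(BJ)/def2-SVP in the gas phase is 2.2 kcal/mol above the minimum at the reactant end of the path, with H1-N5 at 1.03 Å (bond order 0.82), H1-C1 at 1.93 Å (0.06), C6-S8 at 2.72 Å (0.08).

The point at 97% of that stretch is not the path's end: its energy stands 7.5 kcal/mol above the minimum at the product end of the path.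

Last comes a reaction energy in electronic energy between the minima at the two ends of the path at B3LYP-D3(BJ)/def2-SVP in the gas phase that comes to -5.3 kcal/mol. The def2-SVP basis is too small for the bonds of oxidised sulfur. With the geometries unchanged, a better level, ωB97M-V/def2-TZVP, gives this step a reaction energy of +2.2 kcal/mol. In electronic energy the path therefore ends above its start, not below.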